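Let us begin with what the forecaster can see, and what stays hidden from it. It has the structures, the bonds that change, the level, the medium and the question, and it has no number of the calculation. We put the same drawing on the board: `CC[B:1](CC)[CH2:3][C:9]#[N:6]>>CC[B:1](CC)[N:6]=[C:9]=[CH2:3]`.

The step drawn here, read from left to right, is a 1,3 shift of boron from carbon to nitrogen in alpha-boryl nitriles.

We read the left side first. B1 carries two ethyl groups and C3, C3 is a methylene joined to C9, and C9 ends in a triple bond to N6. On the right, B1 is bonded to N6, and C3, C9 and N6 form a chain of two double bonds. So B1-N6 forms and B1-C3 breaks, C3-C9 rises to a double bond, and the triple bond C9-N6 goes down to a double bond.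

Now we follow the forecaster's reasoning from those structures. The forecaster reasoned that the empty p orbital on B1 would be the way in. The forecaster thought that this orbital should accept the lone pair of N6 while B1-C3 would still be partly intact. Electron density would flow out of the breaking bond into the pi system and on to N6. The atoms B1, C3, C9 and N6 would pass through a compact cyclic arrangement. The forecaster argued that the linear nitrile would force N6 to bend substantially toward boron. The forecaster judged that this bending would push the barrier up, and it reasoned that the strong new bond from boron to nitrogen would hold the barrier back. The two ethyl groups should weaken the pull of boron a little and should add slightly to the barrier.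

The forecaster expected B1-C3 at the transition state to be stretched well past its normal length and still unbroken. It expected B1-N6 to be long next to the final bond and clearly within bonding range. The forecaster reasoned that building the product would cost pi energy and that the boron-nitrogen bond would roughly repay it, so the transition state should sit near the middle of the path.

Now we turn to the calculation, and we start with the bond that breaks. The optimised reactant has B1-C3 measuring 1.61 Å at the reactant end of the path, and the optimised transition state has B1-C3 measuring 2.13 Å at the transition state. The forecast of 2.05 Å for B1-C3 came out 0.08 Å too short, which counts as a hit.

Over to the bond that forms. The calculation has B1-N6 measuring 1.68 Å. The forecast of 1.88 Å for B1-N6 came out 0.20 Å too long. At the other end, the computed structure has B1-N6 measuring 1.40 Å at the product end of the path.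

What motion carries the atoms across? The saddle point has a single imaginary frequency of 268i cm-1. In that mode, B1-C3 makes up 81% of the stretching of the two forming and breaking bonds in the imaginary mode, and B1-N6 makes up 19% of the stretching of the two forming and breaking bonds in the imaginary mode. The path runs in one stage.

Now we take up a second measure. The bond orders are of Wiberg's kind, in the IAO basis and the charges are IAO charges, at B3LYP-D3(BJ)/def2-SVP. The computed transition state has a B1-N6 bond order of 0.62 at the transition state and a B1-C3 bond order of 0.40. Along the chain, we write down a C3-C9 bond order of 1.42 and a C9-N6 bond order of 2.18. On the scale from one end of the path to the other, B1-N6 stands at 48% of its change in bond order, and B1-C3 stands at 65% of its change in bond order. On average the two forming and breaking bonds stand at 57% of their change in bond order. The blind forecast that the transition state would be central holds: this is a central transition state.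

Next we put the charges on the board, atom by atom. For boron we note a charge of 0.37 e on B1 at the reactant end of the path and a charge of 0.34 e on B1 at the transition state. For the methylene carbon we note a charge of -0.41 e on C3 at the reactant end of the path and a charge of -0.38 e on C3 at the transition state. For the nitrogen we note a charge of -0.25 e on N6 at the reactant end of the path and a charge of -0.26 e on N6 at the transition state.

Only now do we come to energies. Unless something else is named, an energy here is an electronic energy at PBE0-D3(BJ)/def2-SVP on geometries from B3LYP-D3(BJ)/def2-SVP in the gas phase and a barrier is counted from the minimum at the reactant end of the path. For the step as a whole, the calculation has a reaction energy that comes to -6.5 kcal/mol between the minima at the two ends of the path, in electronic energy at PBE0-D3(BJ)/def2-SVP//B3LYP-D3(BJ)/def2-SVP in the gas phase.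

What does a surrounding continuum do on the calculation's terms? At B3LYP-D3(BJ)/def2-SVP, in electronic energy, a conductor-like polarizable continuum model of toluene in place of the gas phase raises the barrier, counted from the reactant at its lowest located minimum, by 1.7 kcal/mol. At B3LYP-D3(BJ)/def2-SVP, in electronic energy, a conductor-like polarizable continuum model of acetonitrile in place of the gas phase raises the barrier, counted from the reactant at its lowest located minimum, by 3.2 kcal/mol.

That leaves the height of the barrier itself across the functionals on our list. In the calculation, on the geometries optimised at B3LYP-D3(BJ)/def2-SVP, the saddle point's and those of the minima on both sides, the barrier in electronic energy above the minimum at the reactant end of the path in the gas phase comes to 25.5 kcal/mol at B3LYP-D3(BJ)/def2-SVP, 27.2 kcal/mol at B3LYP-D3(BJ)/def2-TZVP, 27.8 kcal/mol at ωB97X-D/6-311+G(d,p), 26.1 kcal/mol at ωB97X-D/def2-SVP and 22.7 kcal/mol at PBE0-D3(BJ)/def2-SVP. The blind forecast of 22.0 kcal/mol for the barrier in electronic energy above the minimum at the reactant end of the path at PBE0-D3(BJ)/def2-SVP//B3LYP-D3(BJ)/def2-SVP in the gas phase came out 0.7 kcal/mol too low, which counts as a hit.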